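`CC(=O)O/[CH:5]=[CH:8]/[CH:9]=[CH2:4].CC(=O)OC[CH:7]=[O:3]`

I start with the ring of six reacting atoms in which the bonds change, C4, C9, C8, C5, O3 and C7, and I read it off the reaction as drawn: `CC(=O)O/[CH:5]=[CH:8]/[CH:9]=[CH2:4].CC(=O)OC[CH:7]=[O:3]>>CC(=O)OC[C@@H:7]1[CH2:4][CH:9]=[CH:8][C@H:5](OC(C)=O)[O:3]1`.

As drawn, from left to right, this step is a hetero-Diels-Alder reaction of a diene with a heterodienophile.

I walk around the ring. C4 is the methylene end of the chain. C5 is the other end, and it carries the acetoxy group. C7 is the carbonyl carbon of the second molecule, and O3 is its oxygen. Two bonds form. C4-C7 forms. C5-O3 forms. C7-O3 drops to a single bond. C4-C9 and C8-C5 each drop to a single bond. C9-C8 rises to a double bond. The product holds a six-membered ring with one oxygen in it. One ring carbon there bears the acetoxy group and the ring oxygen. Another bears the acetoxymethyl group. The transition state is endo, with acetoxymethyl as the reference group.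

That settles the connectivity. Now I turn to the energy. How high is the barrier of this one saddle point? What exactly does that phrase mean? How far does the figure move when I change the method and leave the structures alone? And how far does it move when I change the surroundings?

I need a convention before I quote anything. So I fix it now: unless something else is named, an energy here is an electronic energy at ωB97M-V/def2-TZVP on geometries from B3LYP-D3(BJ)/def2-SVP in the gas phase and a barrier is counted from the separated molecules.

For this saddle point the calculation gives a 22.5 kcal/mol barrier above the separated molecules, in electronic energy at ωB97M-V/def2-TZVP//B3LYP-D3(BJ)/def2-SVP in the gas phase.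

I hold on to that figure and keep the structures. Only the method changes now. I put the values side by side. With the saddle point and the minima on both sides kept as optimised at B3LYP-D3(BJ)/def2-SVP, the barrier in electronic energy above the separated molecules in the gas phase comes to 15.1 kcal/mol at B3LYP-D3(BJ)/def2-SVP, 25.8 kcal/mol at B3LYP/6-31G(d), 15.3 kcal/mol at B3LYP-D3(BJ)/6-31G(d), 21.1 kcal/mol at B3LYP-D3(BJ)/def2-TZVP and 22.5 kcal/mol at ωB97M-V/def2-TZVP.

Next I take the shifts one at a time, each against the level of the geometries. I begin with the smaller basis and the plain functional. Going from B3LYP-D3(BJ)/def2-SVP to B3LYP/6-31G(d)//B3LYP-D3(BJ)/def2-SVP, in electronic energy in the gas phase, raises the barrier, counted from the separated molecules, by 10.7 kcal/mol.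

I put the correction back on that functional. Going from B3LYP-D3(BJ)/def2-SVP to B3LYP-D3(BJ)/6-31G(d)//B3LYP-D3(BJ)/def2-SVP, in electronic energy in the gas phase, moves the barrier, counted from the separated molecules, by 0.2 kcal/mol: the two values count as about the same.

Then I go to the triple-zeta basis. Going from B3LYP-D3(BJ)/def2-SVP to B3LYP-D3(BJ)/def2-TZVP//B3LYP-D3(BJ)/def2-SVP, in electronic energy in the gas phase, raises the barrier, counted from the separated molecules, by 6.0 kcal/mol.

The surroundings come last. I take the polar solvent, with two continuum models. Going from the gas phase to a conductor-like polarizable continuum model of acetonitrile at B3LYP-D3(BJ)/def2-SVP, in electronic energy, raises the barrier, counted from the separated molecules, by 2.4 kcal/mol. Going from the gas phase to the SMD (solvation model based on density) continuum model of acetonitrile at B3LYP-D3(BJ)/def2-SVP, in electronic energy, raises the barrier, counted from the separated molecules, by 2.6 kcal/mol.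

I repeat this with the second solvent and the same two kinds of model. Going from the gas phase to a conductor-like polarizable continuum model of toluene at B3LYP-D3(BJ)/def2-SVP, in electronic energy, raises the barrier, counted from the separated molecules, by 1.4 kcal/mol. Going from the gas phase to the SMD (solvation model based on density) continuum model of toluene at B3LYP-D3(BJ)/def2-SVP, in electronic energy, raises the barrier, counted from the separated molecules, by 1.8 kcal/mol.

Now I go over the top and on to the product ring.

The step shows a -20.9 kcal/mol reaction energy between the minima at the two ends of the path, in electronic energy at B3LYP-D3(BJ)/def2-SVP in the gas phase.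

It also shows a -24.2 kcal/mol reaction energy between the minima at the two ends of the path, in electronic energy at ωB97M-V/def2-TZVP//B3LYP-D3(BJ)/def2-SVP in the gas phase.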